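In `CCC[C:2]#[N+:5][CH-:4]/[CH:8]=[N:1]/C>>CCC[c:2]1[n:5][cH:4][cH:8][n:1]1C`, the one bond to be made is C2-N1, and the bonds to be unmade in part are C2-N5 and C8-N1. As drawn, from left to right, this step is a ring closure of a C-imidoyl nitrile ylide to an imidazole.

On the left stands one open-chain molecule, the ylide, with a triple bond between C2 and N5 at one end of its chain and a double bond between C8 and N1 at the other. N5 bears a positive formal charge, and C4 bears a negative one and a single hydrogen. The two atoms that meet also carry substituents: a propyl group on C2 and a methyl group on N1. On the right stands one neutral molecule, the imidazole, whose five-membered ring consists of N1, C2, N5, C4 and C8. No pair of atoms bonded on the left is parted on the right. The new bond C2-N1 closes the ring. With the ring drawn in localised double bonds, C2-N5 drops to a double bond, C8-N1 drops to a single bond, and C4-C8 rises to a double bond.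

For both reaction energies the reactant side's energy is taken off the product side's: a difference between the reactant and the product, each at its lowest located minimum; in this class one molecule becomes another; the geometries, the harmonic frequencies and the energies all come from one level, B3LYP-D3(BJ)/def2-SVP in the gas phase. For this step the calculation gives a reaction energy of -56.8 kcal/mol in electronic energy and of -54.1 kcal/mol with zero-point energy: its correction is +2.7 kcal/mol. Zero-point energy is what vibrations hold even at absolute zero, and the correction is its change from the reactant side to the product side; no molecule is gained or lost here, so the correction reflects stiffer or softer vibrations, not more or fewer of them. Whatever the class, over 17,607 computed steps in which one molecule becomes another, the largest with 26 non-hydrogen atoms, the middle one of the corrections is 0.0 kcal/mol; four in five stay between -0.9 kcal/mol and +1.9 kcal/mol; where no class is known, the rule by the count of molecules adds nothing to the electronic reaction energy; keep a margin of 1.9 kcal/mol. Taken by itself, this class has 77 counted steps with a median correction of +3.0 kcal/mol, and +2.7 kcal/mol to +3.3 kcal/mol holds four in five; the step told here stands at the lower end of that range. With the class known, add 3.0 kcal/mol to a further step's electronic reaction energy to get the one with zero-point energy, with a margin of 0.3 kcal/mol, that range's farthest reach from its median, which covers at least four in five of the counted steps; neither margin says how accurate a reaction energy is at this level: each measures the spread of the correction. This step by the count of molecules: -56.8 kcal/mol unchanged, against -54.1 kcal/mol from the calculation, a gap of 2.7 kcal/mol, outside the count's margin of 1.9 kcal/mol. The class's rule yields -56.8 kcal/mol plus 3.0 kcal/mol, that is -53.8 kcal/mol, and leaves 0.3 kcal/mol to the computed -54.1 kcal/mol: inside the class's margin of 0.3 kcal/mol; here the class's rule comes nearer. B3LYP-D3(BJ)/def2-SVP puts this step's electronic reaction energy too high: on the same geometries ωB97M-V/def2-TZVP gives -65.1 kcal/mol.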